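`CC[C:6](=[O:5])/[C:4](C(F)F)=[C:1](/C)[O:3][C:7](C)=O`

The ketone carbon C6 carries an ethyl group and the carbonyl oxygen O5, and it is bonded to C4. C4 carries a difluoromethyl group and stands in a carbon-carbon double bond to C1. C1 carries a methyl group and the oxygen O3, and O3 is joined to the acetyl carbon C7, which bears its own methyl group and its own carbonyl oxygen. The reaction as drawn is `CC[C:6](=[O:5])/[C:4](C(F)F)=[C:1](/C)[O:3][C:7](C)=O>>CC/[C:6]([O:5][C:7](C)=O)=[C:4](\C(F)F)[C:1](C)=[O:3]`. Along the chain O5, C6, C4, C1, O3 the two terminal oxygens are four bonds apart, and neither side of the reaction holds a ring as drawn. Setting the two sides against each other, C7 is the one atom that changes its partner: the acetyl group leaves O3 and ends up on O5. The difluoromethyl group stays on C4, the ethyl group stays on C6, and the methyl group stays on C1. The rest of the chain answers to this transfer. The carbonyl oxygen of the reactant becomes the ester oxygen of the product, and the ester oxygen of the reactant becomes a ketone oxygen. Both sides are therefore enol acetates that carry a ketone on the alkene carbon bearing the difluoromethyl group. They differ in the alkyl groups: the reactant has the methyl group on its enol carbon and the ethyl group on its ketone, and the product has them the other way round.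

Each number in a solvent rests on single points at the gas-phase geometries, in electronic energy at B3LYP-D3(BJ)/def2-SVP, and is set against the gas phase; the barrier is counted from the minimum at the reactant end of the path; up to 0.5 kcal/mol counts as about the same. For this transfer of the acetyl group from O3 to O5, the calculation gives a barrier of 11.2 kcal/mol in the gas phase. For acetonitrile, the conductor-like model raises the barrier by 0.3 kcal/mol; SMD lowers it by 0.3 kcal/mol: both count as about the same as in the gas phase. For toluene, the conductor-like model raises the barrier by 0.1 kcal/mol; SMD lowers it by 0.5 kcal/mol: both count as about the same as in the gas phase. In the conductor-like model the barrier comes out about the same in acetonitrile and in toluene: 0.2 kcal/mol apart. The charges are IAO charges. The labelled atoms are the acetyl carbon C7, the oxygens O3 and O5, and the chain carbons C1, C4 and C6; at them O5-C7 forms, O3-C7 breaks, C6-C4 rises to a double bond, C1-O3 rises to a double bond, O5-C6 drops to a single bond, and C4-C1 drops to a single bond. The labelled atoms bear 0.15 e more charge, whatever its sign, at the transition state than at the reactant end of the path. Of every 100 steps computed alike whose labelled atoms bear over 0.10 e more charge, signs aside, at the transition state, acetonitrile in the conductor-like model lowers the barrier in 62, leaves it about the same in 21 and raises it in 17: this step is one of the 21 with about the same barrier; in SMD acetonitrile leaves this step's barrier about the same.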